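`C[C:5](=[O:9])[C@H:8](c1cccnc1)[SiH:2](C)C`

Si2-O9 and Si2-C8 are the two bonds on which this case turns, with C8-C5 and C5-O9 beside them, and all four are read from the reaction as drawn: `C[C:5](=[O:9])[C@H:8](c1cccnc1)[SiH:2](C)C>>C/[C:5]([O:9][SiH:2](C)C)=[CH:8]/c1cccnc1`. The reactant `C[C:5](=[O:9])[C@H:8](c1cccnc1)[SiH:2](C)C` is a ketone. Its carbonyl carbon C5 carries a methyl group and is double-bonded to O9; its remaining neighbour, C8, carries one hydrogen, a pyridine ring and the silicon atom Si2. The product `C/C(=C/c1cccnc1)O[SiH](C)C` is a silyl enol ether.

As drawn, from left to right, this step is a 1,3-shift of a silyl group from carbon to oxygen.

Read from left to right, the structures fix four changes among four atoms. Si2-O9 forms. Si2-C8 breaks. C8-C5 rises to a double bond. C5-O9 drops to a single bond. This account is one of connectivity: it describes the two ends of the step, and the drawn structures say nothing of the path between them.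

The groups at the reacting atoms can be taken one atom at a time. Si2 has four neighbours on both sides of the arrow: one hydrogen and two methyl groups stay in place, while the fourth neighbour is C8 in the reactant and O9 in the product. O9 has one neighbour in the reactant, C5, and two in the product, C5 and Si2. C5 has three neighbours on both sides, and its methyl group stays on it throughout. C8 is drawn as a stereocentre in the reactant, with four different substituents: Si2, C5, hydrogen and the pyridine ring. In the product, C8 has three neighbours: C5, its hydrogen and its ring. The double bond of the product has a defined geometry as drawn, with the methyl group on C5 and the pyridine ring on C8 on opposite sides. The pyridine ring is a six-membered aromatic ring with one nitrogen atom. Its point of attachment is separated from that nitrogen by one ring carbon along the shorter way round, and the nitrogen carries no substituent.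

At B3LYP-D3(BJ)/def2-SVP in the gas phase: electronic energies, counted from the minimum at the reactant end of the path; a bond's progress is the share made of its change in Wiberg bond order between the path's two ends. 33.8 kcal/mol is the barrier, -11.6 kcal/mol the reaction energy. The saddle point has Si2-O9 at 2.01 Å (bond order 0.38) and Si2-C8 at 2.35 Å (bond order 0.33). 54%: so far, on the mean, the two forming and breaking bonds have come at the saddle point; over 56 steps of the class, computed alike, the median is 54%, and the middle eight tenths run from 52% to 55%: this step lies at that median. These steps split at their median reaction energy, -7.7 kcal/mol: the more downhill half has its saddle points at a median of 54%, the other half at 54%: within a point of each other: in this class the two halves do not part; this step is of the more downhill half. Three classes computed alike, in the order of their median reaction energies, each with that median and with the median of how far the bonds have come at its saddle points: 228 steps of the kind a 1,3-dipolar cycloaddition of a nitrone to an alkyne: -43.2 kcal/mol, 31%; this step's own class, 56 steps: -7.7 kcal/mol, 54%; 51 steps of the kind a ring opening of an aziridine to an azomethine ylide: -1.2 kcal/mol, 58%. A next step of this step's class has 2 points to allow for around the class's median: eight of ten or more of its steps keep within that. At the more reliable ωB97M-V/def2-TZVP the median reaction energy for the ring opening of an aziridine to an azomethine ylide would be about +7 kcal/mol in place of -1.2 kcal/mol, so over half of the steps counted for it are uphill, not downhill.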